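Look at the reactant before anything else: `C/[N:9]=[C:3](C)/[C:2](O)=[CH:8]\N`. What sits on the reacting atoms? N9 is an imine nitrogen and carries a methyl group. C3, its partner in the double bond, carries another methyl group. C2 bears a hydroxyl group, and C8, at the other end of the chain, bears an amino group and one hydrogen. You are looking at a chain of four atoms, N9, C3, C2 and C8, drawn with two double bonds and a single bond between them.

Now the product, `C[N:9]1[C:3](C)=[C:2](O)[CH:8]1N`. What has changed? The two ends of the chain are joined, so a ring of four atoms closes. C8-N9 forms. C2-C8 drops to a single bond, C2-C3 rises to a double bond, and C3-N9 drops to a single bond. Every substituent stays on the atom where it began. At the saddle point the reacting atoms form a ring of four atoms.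

The saddle point and the minima on both sides of it were optimised at B3LYP-D3(BJ)/def2-SVP, and each further level is a single point on those structures. You need one convention before any energy appears: energies are given in electronic energy at B3LYP-D3(BJ)/def2-SVP in the gas phase, unless something else is named, and a barrier is counted from the minimum at the reactant end of the path.

How high is the barrier, then, and what does each of the other levels make of the same saddle point? Take them one after another, as their names suggest: the barrier in electronic energy above the minimum at the reactant end of the path in the gas phase, always with the saddle point and the minima on both sides as optimised at B3LYP-D3(BJ)/def2-SVP, comes to 48.6 kcal/mol at B3LYP-D3(BJ)/def2-SVP, 48.8 kcal/mol at B3LYP/def2-SVP, 49.9 kcal/mol at M06-2X/def2-TZVP and 47.9 kcal/mol at ωB97M-V/def2-TZVP.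

What about the two ends of the path? At the geometry's own level the ring closure has a reaction energy in electronic energy between the minima at the two ends of the path at B3LYP-D3(BJ)/def2-SVP in the gas phase that comes to 23.1 kcal/mol. With the dispersion term left out you find a reaction energy in electronic energy between the minima at the two ends of the path at B3LYP/def2-SVP//B3LYP-D3(BJ)/def2-SVP in the gas phase that comes to 23.0 kcal/mol. The third level in our order yields a reaction energy in electronic energy between the minima at the two ends of the path at M06-2X/def2-TZVP//B3LYP-D3(BJ)/def2-SVP in the gas phase that comes to 18.1 kcal/mol. The fourth returns a reaction energy in electronic energy between the minima at the two ends of the path at ωB97M-V/def2-TZVP//B3LYP-D3(BJ)/def2-SVP in the gas phase that comes to 17.2 kcal/mol.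

Now set each barrier against that of the geometry's own level, in the same order. What does the dispersion term do by itself? At B3LYP-D3(BJ)/def2-SVP, in electronic energy, the D3(BJ) dispersion term moves the barrier, counted from the minimum at the reactant end of the path, by 0.2 kcal/mol, which counts as about the same. And the change to the third level? Here going from B3LYP-D3(BJ)/def2-SVP to M06-2X/def2-TZVP//B3LYP-D3(BJ)/def2-SVP, in electronic energy in the gas phase, raises the barrier, counted from the minimum at the reactant end of the path, by 1.3 kcal/mol. That leaves one level to ask about, and for it going from B3LYP-D3(BJ)/def2-SVP to ωB97M-V/def2-TZVP//B3LYP-D3(BJ)/def2-SVP, in electronic energy in the gas phase, moves the barrier, counted from the minimum at the reactant end of the path, by 0.7 kcal/mol, which counts as about the same.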